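`[N-:2]=[N+:3]=[O:4].COC(=O)CN1C(=O)[CH:6]=[CH:8]C1=O`

Two bonds have to be made in this reaction, O4-C6 and N2-C8, and no bond is broken outright. The three-atom partner is `[N-:2]=[N+:3]=[O:4]`, a chain in which the central N3 carries a formal positive charge, the terminal N2 a formal negative one, and O4 closes the other end. The second partner is `COC(=O)CN1C(=O)[CH:6]=[CH:8]C1=O`, a five-membered imide ring whose nitrogen bears a methylene group linked to a methyl ester. Its only carbon-carbon double bond joins C6 and C8, and each of these two carbons is attached to one of the ring carbonyl groups. The product is `COC(=O)CN1C(=O)[C@@H:6]2[O:4][N:3]=[N:2][C@@H:8]2C1=O`, in which O4 is bonded to C6 and N2 to C8, so a second five-membered ring is fused onto the imide along C6-C8. In the drawn structures C6-C8 drops to a single bond and O4-N3 drops to a single bond, while N2 and N3 remain joined by a double bond. The reacting atoms N2, N3, O4, C6 and C8 form a ring of five atoms at the transition state.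

Several things are open. Does the path run through an intermediate? Where on it does the transition state lie? How far along is each of the two new bonds at its midpoint of change? And how high is the barrier?

Two conventions are needed to follow the path. For the energies, the level is B3LYP-D3(BJ)/def2-SVP in the gas phase and the energies are given in electronic energy, unless something else is named; a barrier is counted from the complex of the two partners. For the bonds, by bond order is meant the Wiberg bond order in the IAO basis.

The place to look near the reactant end is the pair of contacts between the ends of the three-atom chain and the two alkene carbons: at 3% of the stretch of the path in which the bonds change the electronic energy at B3LYP-D3(BJ)/def2-SVP in the gas phase is 13.2 kcal/mol above the complex of the two partners, with O4-C6 at 2.41 Å (bond order 0.06), N2-C8 at 2.45 Å (0.06).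

The next matter is the shape of the profile beyond this point. According to the calculation, the path runs in one stage. On the location of the summit, the transition state comes at 50% of the stretch of the path in which the bonds change. Judged by how far the bond changes have come, the transition state is central.

The two new bonds can each be followed to the midpoint of their own change. For the carbon-nitrogen contact, N2-C8 reaches half of its change at 52% of the stretch of the path in which the bonds change. For the carbon-oxygen contact, O4-C6 reaches half of its change at 58% of that stretch.

The height of the summit comes next. The path's own level gives a barrier of 29.7 kcal/mol in electronic energy above the complex of the two partners at B3LYP-D3(BJ)/def2-SVP in the gas phase. A single-point energy on the same geometries yields a barrier of 32.5 kcal/mol in electronic energy above the complex of the two partners at ωB97M-V/def2-TZVP//B3LYP-D3(BJ)/def2-SVP in the gas phase.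

What remains is the product end of the stretch, where the same two contacts are the thing to inspect in the newly closed ring: at 98% of the stretch of the path in which the bonds change the electronic energy at B3LYP-D3(BJ)/def2-SVP in the gas phase is 7.4 kcal/mol above the complex of the two partners, with O4-C6 at 1.53 Å (bond order 0.86), N2-C8 at 1.54 Å (0.92).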